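How does this sulfine add to the alkyne, and how high is the barrier on the way?

Good question, and the place to begin is the reactant end of the path, with both molecules as they are drawn. Here is the whole step, with the reacting atoms labelled: `N#CC/[CH:3]=[S+:9]/[O-:4].CC[C:5]#[C:1]C(=O)OC>>CC[C:5]1=[C:1](C(=O)OC)[O:4][S:9][C@@H:3]1CC#N`.

Start with the left-hand partner, `N#CC/[CH:3]=[S+:9]/[O-:4]`. C3 carries one hydrogen and a cyanomethyl group, and it is double-bonded to S9. S9 bears a formal positive charge, and O4, bonded to S9, bears a formal negative charge. This gives a chain of three atoms, C3, S9 and O4, with a carbon at one end and an oxygen at the other. The second partner is `CC[C:5]#[C:1]C(=O)OC`. C5 carries an ethyl group, C1 carries a methyl ester group, and C5-C1 is the triple bond between them.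

Now read across the arrow to `CC[C:5]1=[C:1](C(=O)OC)[O:4][S:9][C@@H:3]1CC#N`. Two new bonds appear there: C3-C5 forms at one end of the chain, and O4-C1 forms at the other. C3-S9 drops to a single bond, and C5-C1 is drawn as a double bond. S9 and O4 carry no formal charges on the right. The ring on the right holds five atoms: one sulfur, one oxygen and three carbons.

The step drawn here, read from left to right, is a 1,3-dipolar cycloaddition of a sulfine (a thiocarbonyl oxide) to an alkyne.

Three questions remain. How high is the barrier? Where along the path does the transition state lie? And do C3-C5 and O4-C1 change together or one after the other?

We need two conventions for the numbers. Unless something else is named, an energy here is an electronic energy at B3LYP-D3(BJ)/def2-SVP in the gas phase, and a barrier is counted from the complex of the two partners. Bond orders are Wiberg bond orders in the IAO basis.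

Watch the two pairs of atoms that the new bonds join, C3 with C5 and O4 with C1. In the calculation, at 2% of the stretch of the path in which the bonds change the electronic energy at B3LYP-D3(BJ)/def2-SVP in the gas phase is 15.4 kcal/mol above the complex of the two partners, with C3-C5 at 2.66 Å (bond order 0.06), O4-C1 at 2.59 Å (0.05).

Next, go to the top of the energy profile and take the question of the barrier there. The climb to the transition state comes out as a 23.3 kcal/mol barrier in electronic energy above the complex of the two partners at B3LYP-D3(BJ)/def2-SVP in the gas phase. Beside it stands a 29.3 kcal/mol barrier in electronic energy above the complex of the two partners at ωB97M-V/def2-TZVP//B3LYP-D3(BJ)/def2-SVP in the gas phase.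

Where on the path is that top? The transition state lies at 39% of the stretch of the path in which the bonds change. The two pairs of atoms are worth a second look at this place: at 39% of the stretch of the path in which the bonds change the electronic energy at B3LYP-D3(BJ)/def2-SVP in the gas phase is 23.3 kcal/mol above the complex of the two partners, with C3-C5 at 2.17 Å (bond order 0.37), O4-C1 at 2.22 Å (0.25). Judged by how far the bond changes have come, the transition state is early.

That leaves the question about the two new bonds. For each one, take the place on the path where its change reaches the midpoint. C3-C5 reaches half of its change at 47% of the stretch of the path in which the bonds change, and O4-C1 reaches half of its change at 59% of that stretch. Along the path the bonds change in one stage.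

Now move on to the last point of the stretch and look at the same two pairs of atoms again. On the computed path, at 99% of the stretch of the path in which the bonds change the electronic energy at B3LYP-D3(BJ)/def2-SVP in the gas phase is 25.4 kcal/mol below the complex of the two partners, with C3-C5 at 1.58 Å (bond order 0.96), O4-C1 at 1.41 Å (0.99). At 99% of that stretch the path is not yet at its end: the energy there lies 29.4 kcal/mol above the minimum at the product end of the path. For the step as a whole, the calculation gives a -54.8 kcal/mol reaction energy in electronic energy between the minima at the two ends of the path at B3LYP-D3(BJ)/def2-SVP in the gas phase. A basis as small as def2-SVP describes oxidised sulfur poorly. B3LYP-D3(BJ)/def2-SVP puts this step's reaction energy too low: on the same geometries ωB97M-V/def2-TZVP gives -46.8 kcal/mol.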